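On seeing the structures, the forecaster pictured a cyclic fragmentation in which every change would happen in one motion. The drawn structures fix the changes themselves. Partner A is `C[NH:4][C:2]#[N:3]`, which bears C2, N3, N4 and H4, and partner B is `C[CH2:1][CH2:11][OH:7]`, which bears C1, H7, O7 and C11. The whole change reads `C[NH:4][C:2]#[N:3].C[CH2:1][CH2:11][OH:7]>>[O:7]=[CH2:11].C[CH3:1].C[N:4]=[C:2]=[NH:3]`. In the alcohol, C11-C1 breaks and O7-H7 breaks. In the cyanamide, N4-H4 breaks. The hydrogen H4 goes to carbon, where C1-H4 forms, and H7 goes to the nitrile nitrogen, where H7-N3 forms. What remains is `C=O`, `CC` and `CN=C=N`. The reacting atoms close a ring of eight atoms at the transition state.

The forecaster reasoned that a ring of this size would leave the geometry relaxed, but that the electronics would be unfavourable. It reasoned that a strong and unpolarised carbon-carbon single bond would have to be cleaved. The negative character growing on C1 was expected to find only weak support from the neighbouring methyl group. The forecaster judged the amino nitrogen a poor donor of hydrogen to carbon. The payback from the new carbonyl group was expected to arrive only once the cleavages had gone a long way. With several sigma bonds to be broken in one motion, the barrier should stand well above that of an ordinary proton transfer or addition. The carbon-carbon bond was expected to be strongly stretched at the saddle point, and the bond from nitrogen to H4 should be clearly elongated as the hydrogen moves toward C1. The forecaster argued that heavy-atom cleavage would dominate, so that the transition state should look like the products and lie late.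

Now to the optimised geometry, beginning with the carbon-carbon bond. The path starts with C11-C1 measuring 1.53 Å at the reactant end of the path, and the saddle point has C11-C1 measuring 2.03 Å at the transition state. On this distance, the forecast of 2.15 Å for C11-C1 came out 0.12 Å too long, which counts as a hit. The next bond to ask about is the one that releases H4. The calculation finds N4-H4 measuring 1.02 Å at the reactant end of the path and then N4-H4 measuring 1.56 Å at the transition state. The forecast of 1.40 Å for N4-H4 came out 0.16 Å too short. The same hydrogen is already close to its new carbon, with C1-H4 measuring 1.28 Å. The second hydrogen shows O7-H7 measuring 1.04 Å and H7-N3 measuring 1.58 Å.

How does the motion across the saddle point divide among these bonds? The structure has a single imaginary frequency of 992i cm-1. Within that mode, of the stretching of the several forming and breaking bonds in the imaginary mode, N4-H4 makes up 51%, and of the stretching of the several forming and breaking bonds in the imaginary mode, C1-H4 makes up 40%.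

How high is the climb? For the energies, what follows is electronic energy at ωB97M-V/def2-TZVP on geometries from B3LYP-D3(BJ)/def2-SVP in the gas phase wherever nothing else is named, with each barrier counted from the complex of the two partners. Measured from the free molecules, the computation yields a barrier in electronic energy above the separated molecules at B3LYP-D3(BJ)/def2-SVP in the gas phase that comes to 67.4 kcal/mol. That value can be split into parts: the 65.0 kcal/mol of electronic energy to distort partner A, the 68.5 kcal/mol of electronic energy to distort partner B and the electronic interaction energy of -66.1 kcal/mol between them add up to the barrier of 67.4 kcal/mol in electronic energy above the separated molecules at B3LYP-D3(BJ)/def2-SVP in the gas phase. The two ends of the path are separated by a 19.6 kcal/mol reaction energy in electronic energy between the minima at the two ends of the path at ωB97M-V/def2-TZVP//B3LYP-D3(BJ)/def2-SVP in the gas phase. From the complex, the saddle point stands at a barrier in electronic energy above the complex of the two partners at ωB97M-V/def2-TZVP//B3LYP-D3(BJ)/def2-SVP in the gas phase that comes to 84.7 kcal/mol. The blind forecast of 58.0 kcal/mol for the barrier in electronic energy above the complex of the two partners at ωB97M-V/def2-TZVP//B3LYP-D3(BJ)/def2-SVP in the gas phase came out 26.7 kcal/mol too low.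

How far have the bonds come at that point? Here by bond order is meant the Wiberg bond order in the IAO basis, by charge the IAO charge, at B3LYP-D3(BJ)/def2-SVP. For the transfer of H4, N4-H4 has made 70% of its change in bond order at the transition state, and C1-H4 has made 57% of its change in bond order. In the alcohol skeleton, C11-C1 has made 51% of its change in bond order. For the transfer of H7, O7-H7 has made 23% of its change in bond order, and H7-N3 has made 22% of its change in bond order. Over the whole ring, on average the several forming and breaking bonds stand at 45% of their change in bond order. As to where the saddle point lies, the blind forecast that the transition state would be late does not hold: this is a central transition state.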